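`C#[C:1][C@@H:2](C)[O:9][CH:7]=[O:6]`

Five atoms make up the ring in which the bonds change at the saddle point: C1, C2, O9, C7 and H7. What has to be known before any energy is asked for is what each of them does. The starting molecule is `C#[C:1][C@@H:2](C)[O:9][CH:7]=[O:6]`. C2 carries a methyl group, the ethynyl group through C1, and the formate oxygen O9. O9 is bonded to C7, and C7 holds H7 and the carbonyl oxygen O6. H7 travels across the ring: C7-H7 breaks and C1-H7 forms. In the same step C2-C1 breaks and O9-C7 breaks. C2-O9 rises to a double bond, and C7-O6 to a triple bond. Three fragments come out of one molecule: `C#[CH:1]` from C1 and H7, `C[CH:2]=[O:9]` from C2 and O9, and `[C-:7]#[O+:6]` from C7 and O6. The whole change reads `C#[C:1][C@@H:2](C)[O:9][CH:7]=[O:6]>>[O+:6]#[C-:7].C[CH:2]=[O:9].C#[CH:1]`.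

A sceptic asks next what a barrier for this step refers to. The convention comes before any value: barriers are counted from the minimum at the reactant end of the path; unless something else is named they are given in electronic energy, in the gas phase, at B3LYP-D3(BJ)/def2-SVP. The saddle point and the minima on both sides were optimised at B3LYP-D3(BJ)/def2-SVP, and every other level enters as a single point on those structures.

Three questions are open. What happens to the barrier when the same functional and basis set are used with the dispersion term left off? What happens on going to M06-2X/def2-TZVP? What happens on going to ωB97M-V/def2-TZVP?

The shifts come ahead of the barriers, one level at a time. For the first question the calculation gives a plain result: in electronic energy in the gas phase, the change from B3LYP-D3(BJ)/def2-SVP to B3LYP/def2-SVP//B3LYP-D3(BJ)/def2-SVP moves the barrier, counted from the minimum at the reactant end of the path, by 0.0 kcal/mol, which counts as about the same. For the second level, in electronic energy in the gas phase, the change from B3LYP-D3(BJ)/def2-SVP to M06-2X/def2-TZVP//B3LYP-D3(BJ)/def2-SVP raises the barrier, counted from the minimum at the reactant end of the path, by 4.6 kcal/mol. For the third, in electronic energy in the gas phase, the change from B3LYP-D3(BJ)/def2-SVP to ωB97M-V/def2-TZVP//B3LYP-D3(BJ)/def2-SVP raises the barrier, counted from the minimum at the reactant end of the path, by 3.4 kcal/mol.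

How high, then, does the saddle point stand at each level? In the same order of levels, the calculation gives a barrier of 65.4 kcal/mol in electronic energy above the minimum at the reactant end of the path at B3LYP-D3(BJ)/def2-SVP in the gas phase. Next to it stands a barrier of 65.4 kcal/mol in electronic energy above the minimum at the reactant end of the path at B3LYP/def2-SVP//B3LYP-D3(BJ)/def2-SVP in the gas phase. Then the calculation gives a barrier of 70.0 kcal/mol in electronic energy above the minimum at the reactant end of the path at M06-2X/def2-TZVP//B3LYP-D3(BJ)/def2-SVP in the gas phase. The remaining level yields a barrier of 68.9 kcal/mol in electronic energy above the minimum at the reactant end of the path at ωB97M-V/def2-TZVP//B3LYP-D3(BJ)/def2-SVP in the gas phase.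

The other end of the path raises its own question: where do the three fragments lie relative to the formate ester? The calculation gives a reaction energy in electronic energy between the minima at the two ends of the path at B3LYP-D3(BJ)/def2-SVP in the gas phase that comes to 24.9 kcal/mol. The same structures yield a reaction energy in electronic energy between the minima at the two ends of the path at B3LYP/def2-SVP//B3LYP-D3(BJ)/def2-SVP in the gas phase that comes to 23.0 kcal/mol. Then comes a reaction energy in electronic energy between the minima at the two ends of the path at M06-2X/def2-TZVP//B3LYP-D3(BJ)/def2-SVP in the gas phase that comes to 21.2 kcal/mol. The series closes with a reaction energy in electronic energy between the minima at the two ends of the path at ωB97M-V/def2-TZVP//B3LYP-D3(BJ)/def2-SVP in the gas phase that comes to 18.3 kcal/mol.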